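The first thought on seeing the structures starts from the reaction as drawn, `FC(F)[CH2:4][OH:9].COC(=O)CC[C:5](C)=[O:1]>>FC(F)[CH:4]=[O:9].COC(=O)CC[C@H:5](C)[OH:1]`. As drawn, from left to right, this step is an uncatalysed transfer of two hydrogens from an alcohol to a carbonyl group. Partner A is `[OH:9][CH2:4]C(F)F`, which bears H4, H9, C4 and O9, and partner B is `COC(=O)CC[C:5](C)=[O:1]`, which bears O1 and C5. The products are the aldehyde `[O:9]=[CH:4]C(F)F` and the alcohol `COC(=O)CC[C@H:5](C)[OH:1]`. In the drawing, H4 leaves C4 and ends on C5, while H9 leaves O9 and ends on O1. The bonds H4-C4 and O9-H9 break, and the bonds H4-C5 and H9-O1 form. Two hydrogens leave partner A, so C4-O9 rises to a double bond; two hydrogens arrive on partner B, so C5-O1 drops to a single bond. C4 carries the difluoromethyl group, and C5 carries a methyl group and a chain that ends in a methyl ester group.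

The forecaster reasoned that no metal or base would assist and that the whole cost of breaking the carbon-hydrogen bond and polarising the carbonyl group would be paid in one structure. The forecaster thought that the fluorines would hold electron density away from the carbon-hydrogen bond that delivers the hydride and that hydride release would be reluctant. It judged that the exchange would turn a stabilized ketone and a fluorinated alcohol into a destabilized aldehyde and an unremarkable alcohol, and that the step should be uphill in energy. The forecaster concluded that the fluorines and the uphill direction should add to the barrier. It argued that an uphill transfer in one pass would place the transition state toward the product side. A late transition state was therefore expected, with a relatively short forming H4-C5 bond and a stretched breaking O9-H9 bond.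

The energies come first. For all of them, unless something else is named, an energy here is an electronic energy at ωB97M-V/def2-TZVP on geometries from B3LYP-D3(BJ)/def2-SVP in the gas phase and a barrier is counted from the complex of the two partners. The overall balance of the step comes out as a reaction energy that comes to 15.9 kcal/mol in electronic energy between the minima at the two ends of the path at ωB97M-V/def2-TZVP//B3LYP-D3(BJ)/def2-SVP in the gas phase. A first figure for the climb is a barrier that comes to 26.4 kcal/mol in electronic energy above the separated molecules at B3LYP-D3(BJ)/def2-SVP in the gas phase. The second figure is a barrier that comes to 43.4 kcal/mol in electronic energy above the complex of the two partners at ωB97M-V/def2-TZVP//B3LYP-D3(BJ)/def2-SVP in the gas phase. The blind forecast of 44.0 kcal/mol for the barrier in electronic energy above the complex of the two partners at ωB97M-V/def2-TZVP//B3LYP-D3(BJ)/def2-SVP in the gas phase lies 0.6 kcal/mol over the calculated value and counts as a hit.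

Reaching the saddle point costs each molecule something: the electronic distortion energy of partner A at B3LYP-D3(BJ)/def2-SVP in the gas phase, 60.3 kcal/mol, is larger than that of partner B, 19.8 kcal/mol. Against this cost stands an electronic interaction energy of -53.8 kcal/mol between the two distorted partners at the transition state at B3LYP-D3(BJ)/def2-SVP in the gas phase.

The geometry of the same structure comes next, starting with the hydrogen that travels from carbon to carbon. The transfer of H4 starts from an H4-C4 distance of 1.11 Å at the reactant end of the path and arrives at an H4-C5 distance of 1.11 Å at the product end of the path. Between these two ends, the optimised structure has an H4-C5 distance of 1.36 Å at the transition state. The forecast of 1.32 Å for H4-C5 is 0.04 Å shorter than the calculated value and counts as a hit. On the side of C4, the same hydrogen shows an H4-C4 distance of 1.32 Å. The hydrogen that travels from oxygen to oxygen starts from an O9-H9 distance of 0.98 Å at the reactant end of the path and reaches an O9-H9 distance of 1.29 Å at the transition state. The forecast of 1.18 Å for O9-H9 is 0.11 Å shorter than the calculated value. On the side of O1, the saddle point has an H9-O1 distance of 1.12 Å, and the path ends with an H9-O1 distance of 0.97 Å at the product end of the path.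

Charges and bond orders give the electronic side of this structure. Bond orders are Wiberg bond orders in the IAO basis and charges are IAO charges, at B3LYP-D3(BJ)/def2-SVP. The ketone carbon C5 carries a charge of 0.42 e on C5 at the reactant end of the path and then a charge of 0.29 e on C5 at the transition state. Its oxygen O1 carries a charge of -0.39 e on O1 at the reactant end of the path and then a charge of -0.48 e on O1 at the transition state. In the alcohol, C4 carries a charge of -0.05 e on C4 at the reactant end of the path and then a charge of 0.10 e on C4 at the transition state, and O9 carries a charge of -0.56 e on O9 at the reactant end of the path and then a charge of -0.48 e on O9 at the transition state. Counted per molecule, partner A has given up 0.13 e of charge at the transition state, and partner B has taken up 0.13 e of charge at the transition state.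

Among the bonds that form, the bond order of H4-C5 at the transition state, 0.43, is smaller than that of H9-O1, 0.52. Among the bonds that break, the bond order of H4-C4 at the transition state, 0.48, is larger than that of O9-H9, 0.35. The two carbon-oxygen bonds show a C4-O9 bond order of 1.35 at the transition state and a C5-O1 bond order of 1.25.

Progress along each transfer can be read from these orders. For the hydrogen H4, H4-C5 stands at 47% of its change in bond order, and H4-C4 stands at 48% of its change in bond order. H4-C4 and H4-C5 are about equally far along at the transition state. For the hydrogen H9, O9-H9 stands at 54% of its change in bond order at the transition state, and H9-O1 stands at 59% of its change in bond order. Along the path H9-O1 and H4-C5 change together, and the path runs in one stage. On average the four forming and breaking bonds stand at 52% of their change in bond order at the transition state, with a synchronicity of 0.94 at the transition state. As to the position of the saddle point along the path, the blind forecast that the transition state would be late does not hold: this is a central transition state.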